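`C[C@@H](C=O)[O:4][CH2:8][CH3:1]`

What has to be known before any barrier is quoted? Start with the ring in which the bonds change: at the saddle point the reacting atoms C1, C8 and H8 form a ring of three atoms. The whole step is `C[C@@H](C=O)[O:4][CH2:8][CH3:1]>>C[C@@H](C=O)[O+:4]=[CH-:8].[CH4:1]`.

The reactant `[CH3:1][CH2:8][O:4][C@@H](C)C=O` carries an ethyl group on the ether oxygen O4. In that group C8 is bonded to O4, to the methyl carbon C1 and to H8. The products are `[CH-:8]=[O+:4][C@@H](C)C=O` and methane, `[CH4:1]`. Reading one side against the other tells which bonds are involved. C1-C8 breaks, so the methyl group leaves C8. C8-H8 breaks as well, and C1-H8 forms, so the hydrogen goes with the departing methyl carbon. In the drawn product C8 is left with one hydrogen and a formal negative charge, O4 bears a formal positive charge, and C8-O4 rises to a double bond. The aldehyde group and the stereocentre are drawn the same on both sides.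

How high is the saddle point of such a step, and from where is that height counted? A convention is needed before any number: the level is B3LYP-D3(BJ)/def2-SVP in the gas phase and the energies are given in electronic energy, unless something else is named; a barrier is counted from the minimum at the reactant end of the path.

What does the geometry's own level give? The calculation gives a barrier of 84.3 kcal/mol in electronic energy above the minimum at the reactant end of the path at B3LYP-D3(BJ)/def2-SVP in the gas phase. And where does the path end? The calculation puts the products at a reaction energy of 66.6 kcal/mol in electronic energy between the minima at the two ends of the path at B3LYP-D3(BJ)/def2-SVP in the gas phase.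

How does the number move when the dispersion term is left out and everything else is kept? The single points then give a barrier of 84.1 kcal/mol in electronic energy above the minimum at the reactant end of the path at B3LYP/def2-SVP//B3LYP-D3(BJ)/def2-SVP in the gas phase. In the calculation, at B3LYP-D3(BJ)/def2-SVP, in electronic energy, the D3(BJ) dispersion term moves the barrier, counted from the minimum at the reactant end of the path, by 0.2 kcal/mol, which counts as about the same. For the products the same single points give a reaction energy of 65.7 kcal/mol in electronic energy between the minima at the two ends of the path at B3LYP/def2-SVP//B3LYP-D3(BJ)/def2-SVP in the gas phase.

What remains is the third level, which differs from the first in its name on both sides of the slash. What does it say about the end of the path? Here the calculation gives a reaction energy of 63.6 kcal/mol in electronic energy between the minima at the two ends of the path at ωB97M-V/def2-TZVP//B3LYP-D3(BJ)/def2-SVP in the gas phase. And about the saddle point? The calculation gives a barrier of 87.5 kcal/mol in electronic energy above the minimum at the reactant end of the path at ωB97M-V/def2-TZVP//B3LYP-D3(BJ)/def2-SVP in the gas phase. How large is the shift against the starting level? According to the calculation, set against B3LYP-D3(BJ)/def2-SVP, ωB97M-V/def2-TZVP//B3LYP-D3(BJ)/def2-SVP raises the barrier, counted from the minimum at the reactant end of the path, by 3.3 kcal/mol, both in electronic energy in the gas phase.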